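What sits on the atoms that react? The step as drawn is `F[C:7]([CH:2]=[CH2:8])=[CH2:6].C[C:5](C=O)=[CH2:1]>>C[C@@:5]1(C=O)[CH2:8][CH:2]=[C:7](F)[CH2:6][CH2:1]1`. Fluorine sits on C7, which carries the methylene end C6 and is joined to C2. C2 holds one hydrogen and the methylene end C8. In the other molecule, C5 bears a methyl group and a formyl group, while C1 is a bare methylene end. What has to change? C8-C5 forms and C6-C1 forms, and the product is drawn with a six-membered ring. C2-C7 rises to a double bond, while C8-C2, C7-C6 and C5-C1 each drops to a single bond. As drawn, from left to right, this step is a Diels-Alder reaction.

How high should the barrier be, judged from the structures alone? The forecaster reasoned that the aldehyde group would pull electron density from the alkene and lower the barrier. It expected only modest electronic help from the fluorine. The forecaster argued that the methyl group on C5 would be a drawback for the bond forming there. It expected a barrier above that of the same alkene without the methyl group. And what of the overall energy change? The forecaster reasoned that two pi bonds would be exchanged for two sigma bonds as a ring formed. It expected a negative reaction energy from that exchange, with a small penalty at the new quaternary carbon.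

What must be fixed before a barrier means anything? Unless something else is named, barriers are counted from the separated molecules and given in electronic energy, in the gas phase, at ωB97M-V/def2-TZVP//B3LYP-D3(BJ)/def2-SVP. In the calculation the transition state is endo, with the formyl group s-cis to the C5-C1 double bond, and its reacting atoms form a ring of six. The calculation finds a 20.9 kcal/mol barrier at ωB97M-V/def2-TZVP//B3LYP-D3(BJ)/def2-SVP in the gas phase, in electronic energy, above the separated molecules. For the barrier, the blind forecast of 21.0 kcal/mol for the barrier in electronic energy above the separated molecules at ωB97M-V/def2-TZVP//B3LYP-D3(BJ)/def2-SVP in the gas phase turned out 0.1 kcal/mol too high, which counts as a hit.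

Does that figure survive a change in the kind of energy? Zero-point energy brings a 22.4 kcal/mol barrier at ωB97M-V/def2-TZVP//B3LYP-D3(BJ)/def2-SVP in the gas phase, in electronic energy with zero-point energy, above the separated molecules. Enthalpy yields a 21.7 kcal/mol barrier at ωB97M-V/def2-TZVP//B3LYP-D3(BJ)/def2-SVP in the gas phase, in enthalpy, above the separated molecules. What does a rate constant actually need? The free energy of activation is the difference in free energy between the saddle point and its reference state, and that is the quantity entering the rate constant. Here the molecules face a 35.4 kcal/mol barrier at ωB97M-V/def2-TZVP//B3LYP-D3(BJ)/def2-SVP in the gas phase, in free energy (harmonic, 1 atm), above the separated molecules. Are the low modes a weak point? Their treatment after Grimme gives a 35.8 kcal/mol barrier at ωB97M-V/def2-TZVP//B3LYP-D3(BJ)/def2-SVP in the gas phase, in free energy (low modes after Grimme, 1 atm), above the separated molecules. The standard state remains to be asked about, and changing it leads to a 33.9 kcal/mol barrier at ωB97M-V/def2-TZVP//B3LYP-D3(BJ)/def2-SVP in the gas phase, in free energy (low modes after Grimme, 1 M), above the separated molecules. The harmonic treatment at that standard state gives a 33.5 kcal/mol barrier at ωB97M-V/def2-TZVP//B3LYP-D3(BJ)/def2-SVP in the gas phase, in free energy (harmonic, 1 M), above the separated molecules.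

Where should the count start? The two molecules also form a complex. The calculation has an 18.0 kcal/mol barrier at ωB97M-V/def2-TZVP//B3LYP-D3(BJ)/def2-SVP in the gas phase, in electronic energy, above the complex of the two partners. That zero also carries a 21.4 kcal/mol barrier at ωB97M-V/def2-TZVP//B3LYP-D3(BJ)/def2-SVP in the gas phase, in free energy (low modes after Grimme, 1 atm), above the complex of the two partners.

And where does the step lead? The path shows a reaction energy of -46.8 kcal/mol at ωB97M-V/def2-TZVP//B3LYP-D3(BJ)/def2-SVP in the gas phase, in electronic energy, between the minima at the two ends of the path. The step also has a reaction energy of -43.7 kcal/mol at B3LYP-D3(BJ)/def2-SVP in the gas phase, in electronic energy, between the minima at the two ends of the path. The two sides have a reaction energy of -43.9 kcal/mol at ωB97M-V/def2-TZVP//B3LYP-D3(BJ)/def2-SVP in the gas phase, in electronic energy, between the separate, relaxed molecules of the two sides. The blind forecast of -40.0 kcal/mol for the reaction energy in electronic energy between the separate, relaxed molecules of the two sides at ωB97M-V/def2-TZVP//B3LYP-D3(BJ)/def2-SVP in the gas phase turned out 3.9 kcal/mol too high.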